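How high is the barrier when a neutral copper complex meets this iodopyridine? Look first at the drawing: `Cn1nc(-c2ccccc2)c2c1OC(N)=C(C#N)[C@@H]2c1ccc[c:2]([I:4])n1.[Cu:3]<-1(<-[n]2ccccc2-c2[n]1cccc2)[O:1]C>>[Cu:3]<-1([O:1]C)([I:4])([c:2]2cccc(n2)[C@H]2C(C#N)=C(N)Oc3c2c(nn3C)-c2ccccc2)<-[n]2ccccc2-c2cccc[n]12`. The step is an oxidative addition of an aryl halide to a neutral copper complex. In the starting complex Cu3 bears bipyridine and methoxide. The partner is a pyridine ring with I4 on C2 and its ring nitrogen bonded to C2, and the same ring also holds a fused pyrazole and pyran system with phenyl, amino and nitrile groups. Behind both geometries and energies stands a neural network potential, OrbMol v2. At the start the two molecules make up one complex. The aryl halide is not yet bound to Cu3 at the start, and its approach is part of the climb. As the drawing has it, Cu3-C2 and Cu3-I4 form while C2-I4 breaks. All three points were treated with paired spins, as a singlet.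

The forecaster saw the drawing, the kind of step, the method and a note on the starting form, and no number. The forecaster judged the metal electron-rich, with the bipyridine nitrogens and the strongly donating methoxide pushing density onto Cu3, and it reasoned that the low-lying π system of bipyridine would take up charge as density moved into the C2-I4 antibonding orbital. It also judged C2 electron-poor, with the ring nitrogen beside it, and the bond to iodine weak and easily polarised, which it expected to bring the barrier below that of plain iodobenzene. Against this, it reasoned that copper held its filled d shell tightly, that the loose encounter complex had to give up part of its stabilisation, and that nothing around the complex would support separated charge, and it expected a substantial barrier. It judged the end form crowded, with a high-energy metal centre, and reasoned that the new Cu3-C2 and Cu3-I4 bonds would not fully repay the broken C2-I4 bond, leaving the step uphill. It expected a fairly late saddle point from an uphill step, tempered by the large iodine and a compact geometry at the metal, with Cu3-C2 already near bonding length and C2-I4 stretched well past its normal length.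

Turn now to the calculation. OrbMol v2 imitates ωB97M-V/def2-TZVPD; a small network trained at that level on similar steps corrected the electronic energies. Zero-point energy is left out of the electronic energies. Gas-phase electronic energy is meant, counted from the starting form. This step has a barrier that comes to 17.7 kcal/mol. The start is one located arrangement of the partners, in one conformer, which need not be the lowest. For the barrier the forecast came to 27.0 kcal/mol, 9.3 kcal/mol too high. The second minimum sits 6.4 kcal/mol above the first. For end minus start the guess was 12.0 kcal/mol, 5.6 kcal/mol too high. The calculation also gives a return barrier of 11.3 kcal/mol. The geometry comes next. At the transition state Cu3-C2 is 2.09 Å, after the step 1.88 Å. On Cu3-C2 at the saddle the forecaster said 2.00 Å, which is 0.09 Å too short. Cu3-I4 is 2.64 Å in the transition structure and 2.53 Å after the step. C2-I4 goes from 2.11 Å before the step to 2.35 Å in the transition structure and to 3.17 Å after the step. On C2-I4 at the transition state the forecaster offered 2.38 Å, which is 0.03 Å too long. The angle C2-Cu3-I4 is 58° at the transition state and 91° after the step. At the transition state the angle O1-Cu3-C2 is 92°, after the step 83°. Cu3-O1 moves from 1.91 Å in the transition state to 1.84 Å after the step. One nitrogen of the chelating ligand is held only loosely by copper once this step has ended.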